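Student: How high is the barrier of this step, and how far does the number differ from one level of theory to the next?

Tutor: Let us begin with the drawing: `CC(=O)/[CH:9]=[N+:3](\C)[CH2-:5].C/[CH:6]=[CH:2]/C>>CC(=O)[C@@H:9]1[N:3](C)[CH2:5][C@@H:2](C)[C@@H:6]1C`. On the left, C9 carries an acetyl group and a hydrogen, and a double bond joins it to N3. N3 also carries a methyl group and bears the positive charge. Its remaining neighbour, the methylene end C5, bears the negative charge. In the partner, a double bond joins C6 and C2, and each of these carbons carries a methyl group. On the right, C9-C6 forms, C5-C2 forms, and C6-C2 and C9-N3 each drop to a single bond. The product has a five-membered ring that holds N3, with the acetyl group still on C9.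

The step drawn here, read from left to right, is a 1,3-dipolar cycloaddition of an azomethine ylide to an alkene.

The saddle point and the minima on both sides were optimised at B3LYP-D3(BJ)/def2-SVP, and in this transition state the acetyl carbonyl group is s-cis to the reacting C9-N3 double bond. Every other level in this answer is a single point on those structures. Two questions are open. What barrier and what reaction energy does each level give? And how far does each barrier lie from the value at the level of the geometry?

The setting, unless another is named: electronic energy, B3LYP-D3(BJ)/def2-SVP, the gas phase, with a barrier measured from the separated molecules. We start at the level of the geometry, where the calculation arrives at a 2.7 kcal/mol barrier above the separated molecules, in electronic energy at B3LYP-D3(BJ)/def2-SVP in the gas phase. For the two sides of the step it has a reaction energy that comes to -52.4 kcal/mol between the separate, relaxed molecules of the two sides, in electronic energy at B3LYP-D3(BJ)/def2-SVP in the gas phase.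

What happens when the dispersion term is taken off and the basis set is kept? Now the calculation has a 13.3 kcal/mol barrier above the separated molecules, in electronic energy at B3LYP/def2-SVP//B3LYP-D3(BJ)/def2-SVP in the gas phase. Beside it stands a reaction energy that comes to -42.8 kcal/mol between the separate, relaxed molecules of the two sides, in electronic energy at B3LYP/def2-SVP//B3LYP-D3(BJ)/def2-SVP in the gas phase. At B3LYP-D3(BJ)/def2-SVP, in electronic energy, the D3(BJ) dispersion term lowers the barrier, counted from the separated molecules, by 10.6 kcal/mol.

Next we exchange the basis set and put the dispersion term back. This single point yields a 2.1 kcal/mol barrier above the separated molecules, in electronic energy at B3LYP-D3(BJ)/6-31G(d)//B3LYP-D3(BJ)/def2-SVP in the gas phase. With it comes a reaction energy that comes to -53.7 kcal/mol between the separate, relaxed molecules of the two sides, in electronic energy at B3LYP-D3(BJ)/6-31G(d)//B3LYP-D3(BJ)/def2-SVP in the gas phase. With B3LYP-D3(BJ)/def2-SVP as the reference, B3LYP-D3(BJ)/6-31G(d)//B3LYP-D3(BJ)/def2-SVP moves the barrier, counted from the separated molecules, by no more than 0.6 kcal/mol, in electronic energy in the gas phase: the two values count as about the same.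

And with that same basis set and no dispersion term? Here we find a 12.7 kcal/mol barrier above the separated molecules, in electronic energy at B3LYP/6-31G(d)//B3LYP-D3(BJ)/def2-SVP in the gas phase. The two sides of the step are then separated by a reaction energy that comes to -44.2 kcal/mol between the separate, relaxed molecules of the two sides, in electronic energy at B3LYP/6-31G(d)//B3LYP-D3(BJ)/def2-SVP in the gas phase. With B3LYP-D3(BJ)/def2-SVP as the reference, B3LYP/6-31G(d)//B3LYP-D3(BJ)/def2-SVP gives a barrier, counted from the separated molecules, that is 10.0 kcal/mol higher, in electronic energy in the gas phase.

One more functional remains, with its own basis set. On the same structures it delivers a 7.1 kcal/mol barrier above the separated molecules, in electronic energy at M06-2X/def2-TZVP//B3LYP-D3(BJ)/def2-SVP in the gas phase. Alongside that barrier stands a reaction energy that comes to -54.5 kcal/mol between the separate, relaxed molecules of the two sides, in electronic energy at M06-2X/def2-TZVP//B3LYP-D3(BJ)/def2-SVP in the gas phase. With B3LYP-D3(BJ)/def2-SVP as the reference, M06-2X/def2-TZVP//B3LYP-D3(BJ)/def2-SVP gives a barrier, counted from the separated molecules, that is 4.4 kcal/mol higher, in electronic energy in the gas phase.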